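In `C1CC1[N+:2](=[CH2:6])[O-:8]` the nitrogen N2 carries a cyclopropyl group, a formal positive charge and a double bond to the unsubstituted methylene carbon C6, while the oxygen O8 on N2 bears the formal negative charge. Its partner `C[C:4]#[C:5]Br` is an alkyne with different groups at its ends: a methyl group on C4 and a bromine atom on C5. The product `C[C:4]1=[C:5](Br)[CH2:6][N:2](C2CC2)[O:8]1` is a five-membered heterocycle in which the methylene carbon is joined to the bromine-bearing carbon and the oxygen to the methyl-bearing carbon.

Read from these drawings, two bonds form, C6-C5 and O8-C4. C6-N2 drops to a single bond, and the triple bond C5-C4 is left as the double bond of the product. At the saddle point the reacting atoms form a ring of five atoms. The cyclopropyl ring, the methyl group and the bromine atom stay attached where they were.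

The saddle point and the minima on both sides of it were optimised at B3LYP-D3(BJ)/def2-SVP, and every other level discussed below is a single point on those structures. What remains open is how high the barrier of this step is, and by how much the number differs when the level is exchanged. As a convention, what follows is electronic energy at B3LYP-D3(BJ)/def2-SVP in the gas phase wherever nothing else is named, with each barrier counted from the separated molecules.

For the barrier itself, with the saddle point and the minima on both sides kept as optimised at B3LYP-D3(BJ)/def2-SVP, the barrier in electronic energy above the separated molecules in the gas phase comes to 8.0 kcal/mol at B3LYP-D3(BJ)/def2-SVP, 15.3 kcal/mol at B3LYP/def2-SVP and 11.2 kcal/mol at ωB97X-D/def2-SVP.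

The reaction energies form a separate matter. The geometry's own level yields a -55.0 kcal/mol reaction energy in electronic energy between the separate, relaxed molecules of the two sides at B3LYP-D3(BJ)/def2-SVP in the gas phase. The single point with the dispersion-free variant returns a -48.4 kcal/mol reaction energy in electronic energy between the separate, relaxed molecules of the two sides at B3LYP/def2-SVP//B3LYP-D3(BJ)/def2-SVP in the gas phase. The third level in the set has a -59.8 kcal/mol reaction energy in electronic energy between the separate, relaxed molecules of the two sides at ωB97X-D/def2-SVP//B3LYP-D3(BJ)/def2-SVP in the gas phase.

What this case shows is limited to three levels and one saddle point, and the differences are stated against the geometry's own level, in the order used above. For the first single point, going from B3LYP-D3(BJ)/def2-SVP to B3LYP/def2-SVP//B3LYP-D3(BJ)/def2-SVP, in electronic energy in the gas phase, raises the barrier, counted from the separated molecules, by 7.3 kcal/mol. For the other, going from B3LYP-D3(BJ)/def2-SVP to ωB97X-D/def2-SVP//B3LYP-D3(BJ)/def2-SVP, in electronic energy in the gas phase, raises the barrier, counted from the separated molecules, by 3.2 kcal/mol.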